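What can be read off the drawings before any number is asked for? One partner is `O=C(O)O`, with labels `O[C:7](O)=[O:8]`: the carbon C7 bears two hydroxyl groups and a double bond to O8. The other is `OC1CC1`, with labels `C1[CH2:5][CH:2]1[OH:4]`: a ring of three carbons in which C2 carries the hydroxyl group made of O4 and H4, and C5 is a methylene neighbour of C2 in the ring. The product is `[O:4]=[CH:2]C[CH2:5][C:7](O)(O)[OH:8]`. To get there, C7-C5 forms and O8-H4 forms, while C5-C2 breaks and O4-H4 breaks. In the drawings C2-O4 rises to a double bond and C7-O8 drops to a single bond. The six reacting atoms close a ring of six at the transition state.

What would one say with the structures alone? The forecaster reasoned that the departing proton would leave O4 able to push C5 out of the ring. It reasoned that the proton arriving on O8 would prepare C7 to accept a carbon. The forecaster therefore expected O4-H4 to change before C7-C5. It expected a path in two stages over a single saddle, with the proton shift in the opening stage and the movement of the heavy atoms in the closing one. At that saddle the proton should already be across while the new carbon-carbon bond should still be long, and the forecaster concluded that the transition state would be late. The forecaster thought both partners would be poor at their roles and expected a high barrier.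

Each of these claims needs a number, and the numbers need conventions. On the energies: unless something else is named, an energy here is an electronic energy at B3LYP-D3(BJ)/def2-SVP in the gas phase, and a barrier is counted from the complex of the two partners. On the bonds: by bond order is meant the Wiberg bond order in the IAO basis, by charge the IAO charge.

Where do the proton and the ring bond stand in the opening part of the path? The calculation gives a point there: 24% into the stretch of the path in which the bonds change, the electronic energy at B3LYP-D3(BJ)/def2-SVP in the gas phase stands at 27.3 kcal/mol above the complex of the two partners; C7-C5 is 2.31 Å long (bond order 0.11), O8-H4 is 1.52 Å long (0.16), C5-C2 is 1.73 Å long (0.78), O4-H4 is 1.00 Å long (0.70).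

The next thing to know is where the saddle lies. According to the calculation, the transition state comes at 50% of the stretch of the path in which the bonds change. On the position: the blind forecast that the transition state would be late does not hold: judged by how far the bond changes have come, the transition state is central.

How do the four bonds share the path among them? For the proton's old bond, the calculation says that O4-H4 reaches half of its change at 48% of the stretch of the path in which the bonds change, and for the new carbon-carbon bond, C7-C5 reaches half of its change at 53% of that stretch. On the sequence: the blind forecast that O4-H4 would change before C7-C5 along the path stays open: the calculation does not settle it. On the shape of the path: the forecast that the path would run in two stages does not hold: along the path the bonds change in one stage.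

How high is the saddle? The calculation gives a barrier of 43.5 kcal/mol in electronic energy above the complex of the two partners at B3LYP-D3(BJ)/def2-SVP in the gas phase. A second level on the same geometry gives a barrier of 48.0 kcal/mol in electronic energy above the complex of the two partners at ωB97M-V/def2-TZVP//B3LYP-D3(BJ)/def2-SVP in the gas phase. On the height: the blind forecast of 48.0 kcal/mol for the barrier in electronic energy above the complex of the two partners at B3LYP-D3(BJ)/def2-SVP in the gas phase came out 4.5 kcal/mol too high.

What remains is the product end, where the things to look at are the old ring bond, the proton's new home on O8 and the energy still stored: 98% into the stretch of the path in which the bonds change, the electronic energy at B3LYP-D3(BJ)/def2-SVP in the gas phase stands at 20.4 kcal/mol above the complex of the two partners; C7-C5 is 1.73 Å long (bond order 0.85), O8-H4 is 0.98 Å long (0.75), C5-C2 is 2.21 Å long (0.08), O4-H4 is 1.62 Å long (0.11).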